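The groups next to the reacting atoms can be read off `C[C:9](=[CH2:3])[N-:7][N+:8]#[C:5]c1ccccc1Cl>>C[C:9]1=[N:7][N:8]=[C:5](c2ccccc2Cl)[CH2:3]1`. The nitrile carbon C5 of this nitrile imine bears an ortho-chlorophenyl group, and a triple bond joins it to N8, which carries the formal positive charge. N8 is bonded to N7, the end nitrogen, which carries the formal negative charge. N7 bears a vinyl unit: its inner carbon C9 carries a methyl group, and its double bond runs to C3, a methylene end with two hydrogens and no other group. Apart from the aryl ring, the reactant is an open chain of five atoms running from C3 to C5. The two ends of that chain are joined as C5-C3 forms. In the same step C9-C3 drops to a single bond, N7-C9 rises to a double bond, and C5-N8 goes from a triple to a double bond. The product is neutral and holds a new five-membered ring of three carbons and two adjacent nitrogens. In it, C3 is a methylene group bonded to both C5 and C9.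

Of this reaction's class 32 reactions are computed by us and summarised on a card (the numbers of one class's reactions, counted together); each is, as drawn, a 1,5-electrocyclisation of an N-vinyl nitrile imine; they all start from a nitrile imine with a prop-1-en-2-yl group on the end nitrogen and a carbon group on the nitrile carbon or an N-vinyl nitrile imine with a group on the nitrile carbon and none on the vinyl group. Energies are electronic energies at ωB97M-V/def2-TZVP//B3LYP-D3(BJ)/def2-SVP in the gas phase; a barrier counts from the minimum at the reactant end of the path. The card's barriers have a median of 13.7 kcal/mol; eight of ten lie between 13.0 kcal/mol and 14.7 kcal/mol. Estimating each member by the median of all the others gives a mean absolute error of 0.6 kcal/mol, and 97% of the members come out within two kcal/mol. The other members' median gives this reaction 13.7 kcal/mol. This reaction's barrier from the calculation itself is 15.2 kcal/mol. Against the card's middle eight tenths this barrier lies over the span's upper end. Estimate and calculation lie 1.5 kcal/mol apart, the estimate too low; on the mean the card errs by 0.6 kcal/mol, so this miss is the larger. At the saddle point, in eight of ten of the card's reactions C5-C3 measures between 2.40 Å and 2.42 Å; the card's estimate is 2.41 Å, the calculated length 2.40 Å.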